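I start at the reactant end, where every bond stands as drawn. The whole step reads `Cl[C:1]#[N+:5][O-:8].CS[C:4]1=[CH:9]C(=O)C=CC1=O>>CS[C@@:4]12C(=O)C=CC(=O)[C@@H:9]1[O:8][N:5]=[C:1]2Cl`. I take the left partner, `Cl[C:1]#[N+:5][O-:8]`. C1, N5 and O8 form a chain, and a chlorine is bonded to C1. C1-N5 is drawn as a triple bond. N5 carries a formal plus charge and O8 a formal minus charge.

Now the other partner, `CS[C:4]1=[CH:9]C(=O)C=CC1=O`. It is a six-membered ring with two carbonyl groups. C4 bears the methylthio group. C9 bears a hydrogen. C4-C9 is drawn as a double bond.

As drawn, from left to right, this step is a 1,3-dipolar cycloaddition of a nitrile oxide to an alkene.

I read the atoms across the arrow. C1 ends up bonded to C4, so C1-C4 forms. O8 ends up bonded to C9, so O8-C9 forms. Two bonds form, and nothing breaks. The product has a new ring of five atoms: C1, C4, C9, O8 and N5. C4-C9 drops to a single bond. C1-N5 is drawn as a double bond on the right. O8-N5 is drawn single on both sides.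

I fix my terms now. The bond orders are of Wiberg's kind, in the IAO basis. What follows is electronic energy at B3LYP-D3(BJ)/def2-SVP in the gas phase, with each barrier counted from the complex of the two partners, wherever nothing else is named.

I walk the path. The atoms to watch are C1, C4, O8 and C9. At 1% of the stretch of the path in which the bonds change, the electronic energy at B3LYP-D3(BJ)/def2-SVP in the gas phase is 7.7 kcal/mol above the complex of the two partners, with C1-C4 at 2.58 Å (bond order 0.05), O8-C9 at 2.54 Å (0.05).

The next thing for me to settle is the height of the saddle point. How high is it? In the calculation the saddle point carries a 14.5 kcal/mol barrier above the complex of the two partners, in electronic energy at B3LYP-D3(BJ)/def2-SVP in the gas phase. Beside it stands a 16.7 kcal/mol barrier above the complex of the two partners, in electronic energy at ωB97M-V/def2-TZVP//B3LYP-D3(BJ)/def2-SVP in the gas phase.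

I want its place on the path too. Where does the transition state lie? 35% of the stretch of the path in which the bonds change lies before the transition state. How far have the two forming bonds moved in bond order at that spot? The two forming bonds have made 28% of their change in bond order at the transition state, on average: by that measure (under 40% early, over 60% late) it is early; where it lies on the way, in per cent of the stretch, is another measure. The path has a single stage.

I look at C1-C4 and O8-C9 once more, now on the product side of the saddle point. At 97% of the stretch of the path in which the bonds change, the electronic energy at B3LYP-D3(BJ)/def2-SVP in the gas phase is 21.3 kcal/mol below the complex of the two partners, with C1-C4 at 1.57 Å (bond order 0.92), O8-C9 at 1.60 Å (0.83). From the point at 97% of that stretch the energy has 6.9 kcal/mol yet to fall to the minimum at the product end of the path. The calculation gives a reaction energy that comes to -28.2 kcal/mol between the minima at the two ends of the path, in electronic energy at B3LYP-D3(BJ)/def2-SVP in the gas phase. On the same geometries the more reliable ωB97M-V/def2-TZVP gives this step a reaction energy of -39.4 kcal/mol.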